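`Fc1ccccc1[C@@H:5]([F:3])[CH2:6][SiH3:8]`

Reading the drawing first, for later me: C5 carries F3, one hydrogen and an aryl ring, and its neighbour C6 is a methylene carbon bearing the silyl group, Si8 with its three hydrogens. The step as drawn: `Fc1ccccc1[C@@H:5]([F:3])[CH2:6][SiH3:8]>>Fc1ccccc1[CH:5]=[CH2:6].[F:3][SiH3:8]`. As drawn, from left to right, this step is a four-centre beta-elimination of a 2-substituted ethylsilane. In the reactant `Fc1ccccc1[C@@H:5]([F:3])[CH2:6][SiH3:8]`, the aryl ring is a benzene ring with a second fluorine on the ring carbon next to the one that holds C5; this ring fluorine carries no label. C5 is a stereocentre, drawn as one configuration. F3 and Si8 stand on neighbouring carbons, C5 and C6. Two bonds break, C5-F3 and Si8-C6, and the new bond Si8-F3 forms. C6-C5 rises to a double bond. Two molecules come out: `[CH2:6]=[CH:5]c1ccccc1F`, ortho-fluorostyrene, whose new vinyl group has C5 keeping its aryl ring and one hydrogen and C6 as the terminal methylene, and `[F:3][SiH3:8]`, fluorosilane, where Si8 now bears F3 beside its three hydrogens. The geometries come from B3LYP-D3(BJ)/def2-SVP; the barriers, electronic energies in the gas phase, count from the reactant at its lowest located minimum. +0.1 kcal/mol: by so much this step's barrier moves from B3LYP/def2-SVP, 32.3 kcal/mol, to B3LYP-D3(BJ)/def2-SVP, 32.4 kcal/mol. The class's own record, 114 steps computed alike: a median move of -0.3 kcal/mol, eight of ten from -1.7 kcal/mol to +0.2 kcal/mol: this step lies inside that span. A small median move, -0.3 kcal/mol: the allowance is what to mind; the barrier at B3LYP-D3(BJ)/def2-SVP of a next step computed alike is estimated by its barrier at B3LYP/def2-SVP with the class's median added, give or take 1.4 kcal/mol: in the class itself that held for eight of ten or more of the steps. Left as it stands, this step's 32.3 kcal/mol at B3LYP/def2-SVP lies 0.1 kcal/mol from its barrier at B3LYP-D3(BJ)/def2-SVP; the class's median added gives a sum of 32.0 kcal/mol, 0.4 kcal/mol away: within the allowance; here the barrier at B3LYP/def2-SVP taken as it is lies nearer than the sum. This step is one of the 114 steps counted.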